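`[Pd+:4]([c:1]1ccccc1Cn1c(O)nc2c(N)nc(NCCCC)nc21)(<-[P:6](C(C)(C)C)(C(C)(C)C)C(C)(C)C)<-[OH:5][B-:2](O)(O)[c:3]1ccc(F)cc1`

We have two aryl groups on the board: a phenyl ring held on Pd4 through C1, with a methylene linking it to a fused bicyclic heterocycle, and a fluorophenyl ring held on B2 through C3.

`[Pd+:4]([c:1]1ccccc1Cn1c(O)nc2c(N)nc(NCCCC)nc21)(<-[P:6](C(C)(C)C)(C(C)(C)C)C(C)(C)C)<-[OH:5][B-:2](O)(O)[c:3]1ccc(F)cc1>>[Pd:4]([c:1]1ccccc1Cn1c(O)nc2c(N)nc(NCCCC)nc21)(<-[P:6](C(C)(C)C)(C(C)(C)C)C(C)(C)C)([c:3]1ccc(F)cc1)<-[OH:5][B:2](O)O`

The step is an aryl transfer from boron to palladium (a transmetalation). Pd4 carries tri-tert-butylphosphine through P6. Boron B2 holds C3 and three hydroxyl oxygens, and one of those, O5, gives both electrons to Pd4. C3 leaves B2 for Pd4.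

Our blind forecast, made from the drawing alone, begins with the charges: cationic palladium and anionic boron make the start an internal ion pair, held together by O5. We reason that the very bulky phosphine keeps palladium three-coordinate and leaves an open site opposite P6, perhaps partly shielded by the benzyl-linked heterocycle. We take C3, on an electron-rich four-coordinate boron, for a good nucleophile that only has to swing across the four-membered ring of palladium, oxygen, boron and carbon into that site. We reckon that this asks for some rotation about O5 and some strain in the small ring, yet no ligand has to leave, and we call the barrier moderate. At the saddle point we picture C3 bridging the two centres with its ring roughly perpendicular to the forming bond, boron still substantially attached, the bond from B2 to C3 stretched only modestly, and the forming bond from Pd4 to C3 still longer than its final length. For the end we weigh the neutralised charge separation, strongly favourable in the gas phase, and the strong new metal-aryl bond against the new aryl sitting opposite the phosphine, a mutually destabilizing arrangement, and neutral boric acid held weakly through O5 opposite C1, and the balance we forecast is clear exothermicity.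

Now we set the calculation beside that forecast. Gas phase and electronic energy hold throughout, and the start of the step is the zero. Behind the numbers is a neural network potential, OrbMol v2, built to match ωB97M-V/def2-TZVPD; only one starting conformer was followed. The calculation gives a climb of 12.8 kcal/mol to the saddle point and a return barrier of 14.8 kcal/mol. The end lies 2.0 kcal/mol below the start. On the barrier the forecaster said 14.0 kcal/mol, which is 1.2 kcal/mol too high. On end minus start the forecaster said -15.0 kcal/mol, which is 13.0 kcal/mol too low.

We turn to the bonds on the move. Pd4-C3 moves from 2.42 Å through 2.13 Å at the saddle point to 2.01 Å. The forecast of 2.30 Å for the forming bond at the saddle point was 0.17 Å too long. C3-B2 goes from 1.65 Å at the start to 2.07 Å at the saddle point. For the breaking bond at the saddle point the guess was 1.80 Å, 0.27 Å too short.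

Boron comes next on the board. B2-O5 moves from 1.53 Å through 1.46 Å at the saddle point to 1.39 Å. At the saddle point the sum of the three oxygen-boron-oxygen angles at B2 comes to 343°; it is 326° at the start and 360° at the end.

We finish with the remaining bonds on palladium. Pd4-C1 goes from 1.97 Å at the start to 1.98 Å at the saddle point and to 1.98 Å at the end. Pd4-O5 goes from 2.19 Å at the start to 2.22 Å at the saddle point. Pd4-P6 goes from 2.36 Å at the start to 2.44 Å at the saddle point and to 2.52 Å at the end. At the saddle point the four atoms on Pd4 pair off, C3 across from P6 and O5 across from C1. The other arrangement of the groups round palladium was not computed.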